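Bonds to make and break in `Cc1ccc([C:9]2=[CH:8][CH:4]=[CH:2][C@@:6]2(C)[CH:1]=O)cc1>>Cc1ccc([C:9]2=[C:6](C)[C@H:2]([CH:1]=O)[CH:4]=[CH:8]2)cc1`: C1-C2 has to be made and C1-C6 has to be broken. As drawn, from left to right, this step is a [1,5]-sigmatropic shift of an acyl group around a cyclopentadiene ring.

A reminder to myself of who is who. The reactant is a five-membered carbon ring with two ring double bonds and one quaternary ring carbon. That quaternary carbon is C6. It carries a methyl group and the formyl group, whose carbon is C1. Going round the ring from C6 gives C2, C4, C8, C9 and then C6 again. C2, C4 and C8 each carry one hydrogen, and C9 carries a para-tolyl group. The double bonds are drawn between C2 and C4 and between C8 and C9.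

The product is again a five-membered carbon ring, made of the same ring atoms in the same cyclic order. Now C2 is the saturated ring carbon: it keeps its hydrogen and holds the formyl group. C6 keeps its methyl group and has no formyl group any more. C9 keeps the para-tolyl group. The stereocentre is C6 in the reactant and C2 in the product.

Now bond by bond. C1-C2 forms, joining the formyl carbon to the ring carbon beside its old seat. C1-C6 breaks. C6-C9 rises to a double bond. C4-C8 rises to a double bond. C2-C4 drops to a single bond. C8-C9 drops to a single bond. That makes one bond formed, one broken and four changing order, all in the same step.

What sits at the reacting atoms, as drawn. C1 bears its hydrogen and its doubly bonded oxygen on both sides of the arrow, and that carbon-oxygen double bond is drawn unchanged. C6, the atom that C1 leaves, bears the methyl group and stands beside C9, the carbon with the para-tolyl group. C2, the atom that C1 reaches, bears one hydrogen and stands between C6 and C4. The new double bond between C6 and C9 has the methyl group at one end and the para-tolyl group at the other. The old double bond between C8 and C9 has a hydrogen at one end and the para-tolyl group at the other.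

Energies are electronic, at B3LYP-D3(BJ)/def2-SVP in the gas phase, counted from the minimum at the reactant end of the path; how far a bond has come means the share made of its change in Wiberg bond order between the path's two ends. 15.3 kcal/mol is the barrier, +1.3 kcal/mol the reaction energy. The saddle point in numbers: C1-C2 1.83 Å (bond order 0.48) and C1-C6 1.85 Å (bond order 0.46). At the saddle point the two forming and breaking bonds have come 51% of their way on the mean; its class, 97 steps computed alike, has a median of 50%, with eight of ten from 48% to 52%: this step lies at the upper edge of that span, within a point of its end. Up to a reaction energy of -1.7 kcal/mol, their median, these steps make up the half with the lower reaction energies, with saddle points at a median of 49%; the other half at 50%: within a point of each other: in this class the two halves do not part; this step is of the half with the higher reaction energies. Three classes computed alike, in the order of their median reaction energies, each with that median and with the median of how far the bonds have come at its saddle points: an allylboration of an aldehyde, 88 steps: -35.9 kcal/mol, 38%; a rearrangement of an isocyanide to a nitrile, 195 steps: -19.3 kcal/mol, 61%; this step's class, 97 steps: -1.7 kcal/mol, 50%. On a next step of this step's class allow for 2 points to either side of the class's median: eight of ten or more of its steps lie within that.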